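Cyano groups sit on a reacting carbon in each of the two molecules of `C/[N+:3]([CH2-:6])=[CH:7]/C#N.C/[CH:8]=[CH:5]/C#N>>C[N:3]1[CH2:6][C@H:5](C#N)[C@@H:8](C)[C@@H:7]1C#N`. As drawn, from left to right, this step is a 1,3-dipolar cycloaddition of an azomethine ylide to an alkene.

The ylide, `C/[N+:3]([CH2-:6])=[CH:7]/C#N`, has a nitrogen, N3, that bears a methyl group and a formal positive charge. Its two carbon ends differ as drawn: C6 is a methylene end with a formal negative charge, while C7 is joined to N3 by a double bond and carries one hydrogen and a cyano group. The alkene, `C/[CH:8]=[CH:5]/C#N`, has its double bond between C8 and C5. C8 carries a methyl group and one hydrogen, C5 a cyano group and one hydrogen, and the methyl and cyano groups stand trans across that bond. Neither alkene carbon bears a formal charge.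

Two bonds form in this step, and each joins an end of the ylide to a carbon of the alkene. C7-C8 forms between the cyano-bearing end of the ylide and the methyl-bearing alkene carbon. C6-C5 forms between the methylene end and the cyano-bearing alkene carbon. C8-C5 drops to a single bond, and so does N3-C7. The product, `C[N:3]1[CH2:6][C@H:5](C#N)[C@@H:8](C)[C@@H:7]1C#N`, has a new five-membered ring and no formal charges. N3 is a neutral ring nitrogen with its methyl group, C6 is a ring methylene, and C5 and C7 bear their cyano groups, with C8 and its methyl group between them.

Barriers from the complex of the two partners, in electronic energy, in the gas phase, on geometries optimised at B3LYP-D3(BJ)/def2-SVP. The transition state computed for this step is the exo one. The two molecules first bind to a complex that lies 10.9 kcal/mol below them at B3LYP-D3(BJ)/def2-SVP; the saddle point lies above that complex and 0.5 kcal/mol below the separated molecules: hence the barriers here count from the complex. Keep basis-set superposition in mind: with a double-zeta basis, partners that sit close use each other's basis functions, so the complex and the saddle point both come out a few kcal/mol too low relative to the separated molecules. 10.4 kcal/mol at B3LYP-D3(BJ)/def2-SVP, 11.7 kcal/mol at B3LYP-D3(BJ)/def2-TZVP: this step's barrier moves by +1.3 kcal/mol between the two. Its class, 308 steps computed alike, has a median of +1.4 kcal/mol for that change, with eight of ten from +0.8 kcal/mol to +1.9 kcal/mol: this step lies inside that span. What to allow for on a next step of this class computed alike: 0.6 kcal/mol around the barrier at B3LYP-D3(BJ)/def2-SVP with the class's median added, as in eight of ten or more of these steps. This step's own sum, 11.8 kcal/mol, misses its barrier at B3LYP-D3(BJ)/def2-TZVP by 0.1 kcal/mol: within the allowance; without the median added the miss is 1.3 kcal/mol; this step is one of the 308 steps counted.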